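`[C-:2]#[O+:4].C[NH:8][CH:3]=O`

Look at the bonds that have to be made and broken. C3-C2 forms, N8-C2 forms, and N8-C3 breaks. You start from carbon monoxide, `[C-:2]#[O+:4]`, and the formamide `C[NH:8][CH:3]=O`. You end at `C[NH:8][C:2](=[O:4])[CH:3]=O`. Read the labels with me. In the amide, N8 carries a methyl group and a hydrogen, and it is bonded to the formyl carbon C3. In the product, C2 stands between N8 and C3, so the carbon of carbon monoxide has been inserted into the old amide bond. O4 stays on C2 throughout.

What does the saddle point look like? Three of the labelled atoms, C2, C3 and N8, form a ring there, and O4 lies outside that ring.

Where do the structures come from? The saddle point and the minima on both sides were optimised at B3LYP-D3(BJ)/def2-SVP in the gas phase. Every other level you will hear about is a single point on those geometries.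

Now the questions. How high is the barrier of this insertion? And how far does the number differ from level to level? Before any energy, note the convention: what follows is electronic energy at B3LYP-D3(BJ)/def2-SVP in the gas phase wherever nothing else is named, with each barrier counted from the separated molecules.

For the geometry's own level the result is a 56.7 kcal/mol barrier in electronic energy above the separated molecules at B3LYP-D3(BJ)/def2-SVP in the gas phase. What does the dispersion term do here? Switch it off and you get a 59.4 kcal/mol barrier in electronic energy above the separated molecules at B3LYP/def2-SVP//B3LYP-D3(BJ)/def2-SVP in the gas phase; at B3LYP-D3(BJ)/def2-SVP, in electronic energy, the D3(BJ) dispersion term lowers the barrier, counted from the separated molecules, by 2.8 kcal/mol.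

Next in line are the two levels with the triple-zeta basis set. One of them yields a 63.2 kcal/mol barrier in electronic energy above the separated molecules at M06-2X/def2-TZVP//B3LYP-D3(BJ)/def2-SVP in the gas phase. As for the shift, going from B3LYP-D3(BJ)/def2-SVP to M06-2X/def2-TZVP//B3LYP-D3(BJ)/def2-SVP, in electronic energy in the gas phase, raises the barrier, counted from the separated molecules, by 6.5 kcal/mol.

And the remaining level? Here you find a 63.8 kcal/mol barrier in electronic energy above the separated molecules at ωB97M-V/def2-TZVP//B3LYP-D3(BJ)/def2-SVP in the gas phase. Against the starting level, going from B3LYP-D3(BJ)/def2-SVP to ωB97M-V/def2-TZVP//B3LYP-D3(BJ)/def2-SVP, in electronic energy in the gas phase, raises the barrier, counted from the separated molecules, by 7.2 kcal/mol.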